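`CCO[C@]1(C)C[C@@H:4]2[CH:8]=[CH:5][C@H:1]1[N:3]=[N:6]2`

Let us look first at the neighbours of the reacting carbons. C1 carries N3 and is joined to a quaternary carbon that bears an ethoxy group and a methyl group. C4 carries N6 and is joined to a plain methylene. N3 and N6 are linked by a double bond, and a second double bond joins C5 and C8 on the carbon bridge between C1 and C4. Here is the whole step as we draw it: `CCO[C@]1(C)C[C@@H:4]2[CH:8]=[CH:5][C@H:1]1[N:3]=[N:6]2>>CCO[C@]1(C)C[CH:4]=[CH:8][CH:5]=[CH:1]1.[N:6]#[N:3]`.

As drawn, from left to right, this step is a retro-Diels-Alder loss of dinitrogen from the bicyclic adduct of an azine and an alkene.

Two bonds break in the drawing, C4-N6 and N3-C1. N6-N3 becomes the triple bond of dinitrogen. C4-C8 and C1-C5 rise to double bonds, and C5-C8 drops to a single bond. The carbon ring left behind holds six atoms, and the ethoxy and methyl groups stay on the quaternary carbon.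

What should we anticipate from these structures alone? The forecaster reasoned that a pericyclic electron count should give one stage with no discrete intermediate. The forecaster argued that a strongly favourable reaction should reach its transition state early. The forecaster judged that such a reaction should have a barrier low for a bond-breaking process. The two flanks of the cage would differ slightly. The forecaster reasoned that the richer substitution around C1 should stabilise the partial positive and radical character of a loosening bond. The forecaster expected N3-C1 to run slightly ahead of C4-N6.

Now we turn to the calculation and fix our terms. Unless something else is named, an energy here is an electronic energy at B3LYP-D3(BJ)/def2-SVP in the gas phase and a barrier is counted from the minimum at the reactant end of the path. By bond order is meant the Wiberg bond order in the IAO basis, by charge the IAO charge.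

Where does the transition state lie? The transition state comes at 23% of the stretch of the path in which the bonds change.

How high is that saddle? The calculation puts it at a barrier of 8.6 kcal/mol in electronic energy above the minimum at the reactant end of the path at ωB97M-V/def2-TZVP//B3LYP-D3(BJ)/def2-SVP in the gas phase. Beside that figure stands a barrier of 5.6 kcal/mol in electronic energy above the minimum at the reactant end of the path at B3LYP-D3(BJ)/def2-SVP in the gas phase. The blind forecast of 20.0 kcal/mol for the barrier in electronic energy above the minimum at the reactant end of the path at B3LYP-D3(BJ)/def2-SVP in the gas phase proved 14.4 kcal/mol too high.

How far have the two breaking bonds come at the saddle? The blind forecast that the transition state would be early holds: early or late is judged here by the bond orders: on average the two breaking bonds have come 34% of their way at the transition state (early under 40%, late over 60%), which makes it early; the place on the way, in per cent of the stretch, is a second measure.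

What shape does the path take? The blind forecast that the path would run in one stage holds: the path has a single stage.

Do C4-N6 and N3-C1 move one after the other, or as a pair? The forecast that N3-C1 would change before C4-N6 along the path does not hold: along the path C4-N6 and N3-C1 change together.

We can mark each of the two on the board. C4-N6 has made half of its change by 33% of the stretch of the path in which the bonds change; N3-C1 has made half of its change by 33% of that stretch.

Our eyes go next to the lengths of C4-N6 and N3-C1 on the far side of the saddle. Once 48% of the stretch of the path in which the bonds change lies behind, the electronic energy at B3LYP-D3(BJ)/def2-SVP in the gas phase has come to 3.3 kcal/mol below the minimum at the reactant end of the path; C4-N6 measures 2.07 Å (bond order 0.27), N3-C1 measures 2.06 Å (0.28).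

We stay with C4-N6 and N3-C1 for one more mark on the path. Once 96% of that stretch lies behind, the energy has come to -26.5 kcal/mol; C4-N6 measures 2.55 Å (bond order 0.05), N3-C1 measures 2.48 Å (0.06).

The point at 96% of that stretch is not the path's end: its energy stands 13.8 kcal/mol above the minimum at the product end of the path. The step comes with a -40.3 kcal/mol reaction energy in electronic energy between the minima at the two ends of the path at B3LYP-D3(BJ)/def2-SVP in the gas phase.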